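Let me start where the forecaster started. The forecaster could see the structures, the bonds that change, the level and the medium. It could see no number of the calculation. I take the same starting point, the step as drawn: `CC(C)/[CH:1]=[S+:3]/[O-:5].CN(C)C(=O)[C:6]#[CH:8]>>CC(C)[C@H:1]1[S:3][O:5][CH:8]=[C:6]1C(=O)N(C)C`.

The step drawn here, read from left to right, is a 1,3-dipolar cycloaddition of a sulfine (a thiocarbonyl oxide) to an alkyne.

Partner A is `CC(C)/[CH:1]=[S+:3]/[O-:5]`, which bears C1, S3 and O5, and partner B is `[CH:8]#[C:6]C(=O)N(C)C`, which bears C6 and C8.

I read the drawing atom by atom. C1 carries a hydrogen and the isopropyl group. C1 is double-bonded to S3. S3 carries O5, with the formal plus on S3 and the formal minus on O5. In partner B, C6 bears the dimethylamide group and C8 bears a hydrogen. A triple bond joins C6 and C8. In the product, C1 is bonded to S3 and to C6, S3 to O5, O5 to C8, and C8 to C6 by a double bond. That ring has five atoms. Two bonds form: C1-C6 and O5-C8. Nothing breaks as drawn. C1-S3 drops to a single bond.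

Now the forecaster's line of thought, and I keep it short. The forecaster reasoned that the dimethylamide group would make C8 the electrophilic end of the alkyne. It reasoned that O5 should be the nucleophilic end of the dipole. The forecaster expected charge and frontier matching to drive the O5-C8 contact. It assumed that a carbon-carbon contact at a transition state should be longer than a carbon-oxygen contact at a comparable stage. The forecaster guessed a length for C1-C6 and a length for O5-C8 on those lines.

The barrier came next. The forecaster judged the activation by the amide to be moderate. It judged the sulfine to be a fairly stabilized dipole. It reasoned that the alkyne would have to distort strongly. The forecaster guessed a figure for the barrier from these points. The forecaster expected a central transition state.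

Now I turn to the calculation. I commit to an order: the energy, the two lengths, then charges and bond orders.

How many stages does the path have? The path runs in one stage.

Energy next. The level is ωB97M-V/def2-TZVP//B3LYP-D3(BJ)/def2-SVP in the gas phase and the energies are given in electronic energy, unless something else is named; a barrier is counted from the complex of the two partners. The calculation gives a 22.6 kcal/mol barrier in electronic energy above the complex of the two partners at ωB97M-V/def2-TZVP//B3LYP-D3(BJ)/def2-SVP in the gas phase. The blind forecast of 17.0 kcal/mol for the barrier in electronic energy above the complex of the two partners at ωB97M-V/def2-TZVP//B3LYP-D3(BJ)/def2-SVP in the gas phase was 5.6 kcal/mol too low. The whole step carries a reaction energy in electronic energy between the minima at the two ends of the path at ωB97M-V/def2-TZVP//B3LYP-D3(BJ)/def2-SVP in the gas phase that comes to -49.4 kcal/mol.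

On to the geometry of the saddle point. I take C1-C6 now. The optimised structure has C1-C6 at 2.35 Å at the transition state. The forecast of 2.30 Å for C1-C6 was 0.05 Å too short, which counts as a hit. The path then reaches C1-C6 at 1.52 Å at the product end of the path.

That settles one contact. Now for O5-C8. The saddle point has O5-C8 at 1.99 Å at the transition state. The forecast of 2.05 Å for O5-C8 was 0.06 Å too long, which counts as a hit. Then comes O5-C8 at 1.34 Å at the product end of the path.

Lengths are done. I want charges and bond orders now. The bond orders are of Wiberg's kind, in the IAO basis and the charges are IAO charges, at B3LYP-D3(BJ)/def2-SVP.

I pair each atom with its own value at the start of the path. At the oxygen end I place a charge of -0.80 e on O5 at the reactant end of the path beside a charge of -0.67 e on O5 at the transition state. Its contact partner shows a charge of -0.16 e on C8 at the reactant end of the path and a charge of -0.09 e on C8 at the transition state. The carbon of the dipole shows a charge of -0.37 e on C1 at the reactant end of the path and a charge of -0.26 e on C1 at the transition state. The amide-bearing alkyne carbon shows a charge of -0.10 e on C6 at the reactant end of the path and a charge of -0.15 e on C6 at the transition state.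

Now I count by whole molecules. Partner A has given up 0.05 e of charge at the transition state, and partner B has taken up 0.05 e of charge at the transition state.

Bond orders remain. The two new bonds come in one sentence: the saddle point has a C1-C6 bond order of 0.28 at the transition state and an O5-C8 bond order of 0.38. The other three changing bonds are C1-S3, C6-C8 and S3-O5. For these the calculation has a C1-S3 bond order of 1.39, a C6-C8 bond order of 2.42 and an S3-O5 bond order of 1.12.

One question is left: how far along the path is this saddle point? I go bond by bond. C1-C6 stands at 27% of its change in bond order, and O5-C8 stands at 32% of its change in bond order. On average the two forming bonds stand at 30% of their change in bond order. The two new bonds show a synchronicity of 0.91 at the transition state. The blind forecast that the transition state would be central does not hold: the transition state is early.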